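Which bonds have to be made and broken in `CCC(=O)[C:2]1=[C:6](Cl)[C:1](=O)[C:5](=[O:7])[N:3]1C>>CCC(=O)/[C:2]([C:6](Cl)=[C:1]=O)=[N:3]\C.[C-:5]#[O+:7]`?

The step drawn here, read from left to right, is a loss of carbon monoxide from a pyrrole-2,3-dione to an imidoylketene.

N3-C5 and C5-C1 are the two bonds that break, and both belong to C5. No bond forms between atoms that stand apart on the left side.

What is the molecule on the left? It is a single five-membered ring of four carbon atoms and one nitrogen atom, with two neighbouring carbonyl groups in the ring and one carbon-carbon double bond.

What stands on the right? Two molecules. C5 and O7 make up carbon monoxide, in which C5-O7 rises to a triple bond. The other molecule is an open chain, the imidoylketene, with C1 as the carbon of its ketene unit that bears the oxygen.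

Which bonds among the remaining atoms change their drawn order? N3-C2 rises to a double bond, the imine bond of the chain. C1-C6 rises to a double bond as well, the carbon-carbon bond of the ketene. C6-C2 drops to a single bond.

What sits at these atoms? N3 bears a methyl group, C6 a chlorine atom and C2 a propanoyl group.

Both reaction energies are differences between the separate, relaxed molecules of the two sides, product side less reactant side; in this class one molecule becomes two; the geometries, the harmonic frequencies and the energies all come from one level, B3LYP-D3(BJ)/def2-SVP in the gas phase.

This step's reaction energy: 45.0 kcal/mol in electronic energy, 40.2 kcal/mol with zero-point energy; the correction is -4.8 kcal/mol.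

Zero-point energy is what vibrations hold even at absolute zero; one molecule ends as two, so some vibrations have turned into free motion, and the product side holds less zero-point energy.

Leaving the class aside and counting all 8,144 computed steps in which one molecule becomes two, none larger than 24 non-hydrogen atoms, the middle one of the corrections is -3.8 kcal/mol; four in five stay between -5.0 kcal/mol and -2.4 kcal/mol; for any such step of a class not counted here: take 3.8 kcal/mol off its electronic reaction energy; margin 1.4 kcal/mol.

Narrowed to this class (226 counted steps) the median correction is -4.8 kcal/mol and four in five fall between -5.1 kcal/mol and -4.6 kcal/mol; this step lies inside that range.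

For a further step of the class: take 4.8 kcal/mol off its electronic reaction energy to obtain the one with zero-point energy; margin 0.3 kcal/mol, as far as that range reaches from the median; neither margin says how accurate a reaction energy is at this level: each measures the spread of the correction.

For this step the count of molecules alone leads to 41.2 kcal/mol, the calculation to 40.2 kcal/mol: a gap of 1.0 kcal/mol, inside the count's margin of 1.4 kcal/mol.

With the class's median, 45.0 kcal/mol less 4.8 kcal/mol, the estimate for this step, 40.2 kcal/mol, meets the computed value to the tenth; on this step the class's rule is the closer of the two. On the same geometries the more reliable ωB97M-V/def2-TZVP gives this step an electronic reaction energy of +34.4 kcal/mol.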